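Start with the ring of the reactant, `CO[C:8]1=[C:7](c2ccncc2)[CH2:2][C:9](=O)[O:4][CH2:5]1`. It has six atoms, five carbons and one oxygen. C8 carries a methoxy group and is joined by the ring's double bond to C7, which carries a pyridine ring through the carbon opposite the pyridine nitrogen. C2 is a methylene group that stands between C7 and C9. C9 is the carbonyl carbon of an ester group inside the ring, and its single-bonded oxygen is O4. C5 is a second methylene group, and it links O4 back to C8. So the methoxy group sits on a ring carbon next to C5, and the pyridine ring sits on a ring carbon next to C2.

The reaction is `CO[C:8]1=[C:7](c2ccncc2)[CH2:2][C:9](=O)[O:4][CH2:5]1>>CO[C:8]([C:7](c1ccncc1)=[CH2:2])=[CH2:5].O=[C:9]=[O:4]`. As drawn, from left to right, this step is a retro-hetero-Diels-Alder loss of carbon dioxide from a 3,6-dihydro-2-pyranone to a diene. Two bonds break, C2-C9 and C5-O4. C9 leaves with both of its oxygens, O4 among them, as `O=[C:9]=[O:4]`. The four carbons C2, C7, C8 and C5 stay in one chain, with the methoxy group and the pyridine ring still in place, as `[CH2:5]=[C:8](OC)[C:7](=[CH2:2])c1ccncc1`. In that chain C2-C7 rises to a double bond and so does C8-C5, while C7-C8 drops to a single bond. O4-C9 rises to a double bond.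

What remains open is how the two breaking bonds behave along the path, where the transition state stands on it, and how much energy it takes. The level is B3LYP-D3(BJ)/def2-SVP in the gas phase and the energies are given in electronic energy, unless something else is named; a barrier is counted from the minimum at the reactant end of the path. Throughout, by bond order is meant the Wiberg bond order in the IAO basis. To follow the path, look at the atom pairs C5, O4 and C2, C9. At 23% of the stretch of the path in which the bonds change the electronic energy at B3LYP-D3(BJ)/def2-SVP in the gas phase is 29.3 kcal/mol above the minimum at the reactant end of the path, with C2-C9 at 1.55 Å (bond order 0.90), C5-O4 at 1.90 Å (0.65).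

Where does the transition state lie? The transition state lies at 48% of the stretch of the path in which the bonds change.

How high is it? The calculation has a barrier of 37.6 kcal/mol in electronic energy above the minimum at the reactant end of the path at B3LYP-D3(BJ)/def2-SVP in the gas phase. Next to that stands a barrier of 43.8 kcal/mol in electronic energy above the minimum at the reactant end of the path at ωB97M-V/def2-TZVP//B3LYP-D3(BJ)/def2-SVP in the gas phase.

How far have the bond changes come there? Judged by how far the bond changes have come at the transition state, 49% on average (under 40% early, over 60% late), the transition state is central; the per cent of the stretch says where it lies on the way, which is another measure.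

The ring holds two breaking bonds, C2-C9 at the carbonyl carbon and C5-O4 at the ring oxygen. Which of them has come further at the transition state? C5-O4 is further along than C2-C9 at the transition state.

Do they break together, or one after the other? Along the path C2-C9 lags behind C5-O4. C5-O4 reaches half of its change at 37% of the stretch of the path in which the bonds change, while C2-C9 reaches half of its change at 63% of that stretch. Over the whole of this, the path runs in one stage.

Look once more at C2, C9, C5 and O4. At 97% of the stretch of the path in which the bonds change the electronic energy at B3LYP-D3(BJ)/def2-SVP in the gas phase is 14.4 kcal/mol above the minimum at the reactant end of the path, with C2-C9 at 2.31 Å (bond order 0.10), C5-O4 at 2.55 Å (0.02). At 97% of that stretch the path is not yet at its end: the energy there lies 20.7 kcal/mol above the minimum at the product end of the path. The step has a reaction energy in electronic energy between the minima at the two ends of the path at B3LYP-D3(BJ)/def2-SVP in the gas phase that comes to -6.3 kcal/mol.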